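Question: for the addition of `O/C=C/O` to `C=C(C)N` giving `CC(C)(N)C(O)C=O`, where on the path does the transition state lie, in what sequence do the bonds change, and how high is the barrier?

Start with the groups on the reacting atoms, using the labels of `C[C:6](N)=[CH2:7].O/[CH:1]=[CH:9]/[OH:8]>>C[C:6](N)([CH3:7])[CH:1](O)[CH:9]=[O:8]`. In the amine partner, C6 carries a methyl group and an amino group and is doubly bonded to the methylene carbon C7. In the diol partner, C1 and C9 are joined by a double bond and each carries a hydroxyl group; the hydroxyl on C9 is O8 with its hydrogen H8. Comparing the two sides gives the bookkeeping. O8-H8 breaks. C7-H8 forms, which turns the methylene end into a methyl group. C6-C1 forms and links the two molecules. C6-C7 drops to a single bond, C1-C9 drops to a single bond, and C9-O8 rises to a double bond, the aldehyde of the product. The reacting atoms C6, C7, H8, O8, C9 and C1 make up a ring of six atoms at the transition state.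

What would one expect from the structures alone? The forecaster reasoned that C7 would be the site most willing to take up H8. It reasoned that C6 would become open to attack by C1 only once that hydrogen had arrived. The forecaster therefore expected the stretching of O8-H8 to open the sequence, with the hydrogen then being handed over to C7 and the carbon-carbon bond closing afterwards. The forecaster pictured one saddle dominated by the hydrogen transfer, and it expected a separate carbon-carbon bonding stage behind that saddle. The forecaster judged that a hydrogen transfer already under way and a still open carbon-carbon bond should balance to a saddle midway in overall progress. For the height it expected a cost from distorting both partners, which should be eased by the matched polarity of the two.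

Now the path itself. Two conventions apply throughout: the level is B3LYP-D3(BJ)/def2-SVP in the gas phase and the energies are given in electronic energy, unless something else is named; a barrier is counted from the complex of the two partners, and the bond orders are of Wiberg's kind, in the IAO basis.

The place to look is the hydrogen between O8 and C7, just below the top of the profile: at 24% of the stretch of the path in which the bonds change the electronic energy at B3LYP-D3(BJ)/def2-SVP in the gas phase is 16.9 kcal/mol above the complex of the two partners, with C7-H8 at 1.33 Å (bond order 0.50), C6-C1 at 2.64 Å (0.13), O8-H8 at 1.30 Å (0.38). As for the top itself, the transition state lies at 26% of the stretch of the path in which the bonds change. On the position of the saddle: the blind forecast that the transition state would be central holds: judged by how far the bond changes have come, the transition state is central.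

How do the two bonds to H8 stand relative to one another? On that sequence: the forecast that O8-H8 would change before C7-H8 along the path does not hold: along the path O8-H8 and C7-H8 change together. The remaining bond is the link between the two carbons, and here along the path C7-H8 changes before C6-C1. On the shape of the profile: the blind forecast that the path would run in two stages does not hold: the path has a single stage.

What remains is to see the carbon-carbon distance and the energy at the product end of the stretch: at 100% of the stretch of the path in which the bonds change the electronic energy at B3LYP-D3(BJ)/def2-SVP in the gas phase is -12.8 kcal/mol above the complex of the two partners, with C7-H8 at 1.09 Å (bond order 0.93), C6-C1 at 1.76 Å (0.82), O8-H8 at 2.03 Å (0.02).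

Finally the height. The calculation gives a barrier of 17.0 kcal/mol in electronic energy above the complex of the two partners at B3LYP-D3(BJ)/def2-SVP in the gas phase. On the same geometries the calculation gives a barrier of 22.7 kcal/mol in electronic energy above the complex of the two partners at ωB97M-V/def2-TZVP//B3LYP-D3(BJ)/def2-SVP in the gas phase. On the height: the blind forecast of 23.0 kcal/mol for the barrier in electronic energy above the complex of the two partners at B3LYP-D3(BJ)/def2-SVP in the gas phase came out 6.0 kcal/mol too high.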